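Student: If somebody quotes "the barrier" for this azide adding to acrylamide, what number do they mean?

Tutor: Let us begin with the drawn structures. The azide `N#CC[N:3]=[N+:1]=[N-:7]` carries a cyanomethyl group on N3, and the chain runs from N3 through the central N1 to the terminal N7. The alkene `[CH2:4]=[CH:5]C(N)=O` has a primary amide group on C5, while C4 is a plain methylene end. In the product `N#CC[N:3]1[CH2:4][C@@H:5](C(N)=O)[N:7]=[N:1]1` two new bonds are present: N3-C4 forms and N7-C5 forms. C4-C5 drops to a single bond, and so does N3-N1. The product ring counts three nitrogen atoms and two carbon atoms. At the transition state the reacting atoms form a ring of five atoms, with the amide carbonyl group s-cis to the reacting C4-C5 double bond.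

What would one say from the structures alone? A forecaster who saw no number reasoned that both groups pull electron density away from their partners. It thought that the cyanomethyl group should make the azide a poorer nucleophile. The forecaster judged additions of azides to alkenes to be slow, and it expected the amide group to take something off the barrier of a plain alkene. For the reaction energy, the forecaster pictured a trade of pi bonding in both partners for two sigma bonds. It expected a clear release of energy from that trade, and it thought that the nitrogen-nitrogen double bond kept in the ring should hold the release back.

Before any energy, the convention: the level is ωB97M-V/def2-TZVP//B3LYP-D3(BJ)/def2-SVP in the gas phase and the energies are given in electronic energy, unless something else is named; a barrier is counted from the separated molecules. For the climb to the saddle point, the calculation finds a barrier of 14.3 kcal/mol in electronic energy above the separated molecules at ωB97M-V/def2-TZVP//B3LYP-D3(BJ)/def2-SVP in the gas phase. The blind forecast of 23.5 kcal/mol for the barrier in electronic energy above the separated molecules at ωB97M-V/def2-TZVP//B3LYP-D3(BJ)/def2-SVP in the gas phase came out 9.2 kcal/mol too high. On the other side of the saddle point lies the ring, with a reaction energy in electronic energy between the separate, relaxed molecules of the two sides at ωB97M-V/def2-TZVP//B3LYP-D3(BJ)/def2-SVP in the gas phase that comes to -35.3 kcal/mol. As to that energy, the blind forecast of -25.0 kcal/mol for the reaction energy in electronic energy between the separate, relaxed molecules of the two sides at ωB97M-V/def2-TZVP//B3LYP-D3(BJ)/def2-SVP in the gas phase came out 10.3 kcal/mol too high.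

Now your question proper. The geometries stay as they are and only the level changes: the barrier in electronic energy above the separated molecules in the gas phase, always with the saddle point and the minima on both sides as optimised at B3LYP-D3(BJ)/def2-SVP, comes to 8.8 kcal/mol at B3LYP-D3(BJ)/def2-SVP, 13.0 kcal/mol at M06-2X/6-311+G(d,p), 11.1 kcal/mol at M06-2X/6-31G(d), 8.2 kcal/mol at PBE0-D3(BJ)/def2-SVP and 14.3 kcal/mol at ωB97M-V/def2-TZVP. Each of these can be set against the geometry's own level. For one hybrid functional, going from B3LYP-D3(BJ)/def2-SVP to PBE0-D3(BJ)/def2-SVP//B3LYP-D3(BJ)/def2-SVP, in electronic energy in the gas phase, moves the barrier, counted from the separated molecules, by 0.6 kcal/mol, which counts as about the same. With another functional in its compact basis, going from B3LYP-D3(BJ)/def2-SVP to M06-2X/6-31G(d)//B3LYP-D3(BJ)/def2-SVP, in electronic energy in the gas phase, raises the barrier, counted from the separated molecules, by 2.3 kcal/mol. In the extended basis, going from B3LYP-D3(BJ)/def2-SVP to M06-2X/6-311+G(d,p)//B3LYP-D3(BJ)/def2-SVP, in electronic energy in the gas phase, raises the barrier, counted from the separated molecules, by 4.2 kcal/mol.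

The medium is the remaining setting. For toluene there are two continuum models: going from the gas phase to the SMD (solvation model based on density) continuum model of toluene at B3LYP-D3(BJ)/def2-SVP, in electronic energy, moves the barrier, counted from the separated molecules, by 0.4 kcal/mol, which counts as about the same, whereas going from the gas phase to a conductor-like polarizable continuum model of toluene at B3LYP-D3(BJ)/def2-SVP, in electronic energy, raises the barrier, counted from the separated molecules, by 1.8 kcal/mol. For acetonitrile, going from the gas phase to the SMD (solvation model based on density) continuum model of acetonitrile at B3LYP-D3(BJ)/def2-SVP, in electronic energy, raises the barrier, counted from the separated molecules, by 2.0 kcal/mol. With the other model of the same solvent, going from the gas phase to a conductor-like polarizable continuum model of acetonitrile at B3LYP-D3(BJ)/def2-SVP, in electronic energy, raises the barrier, counted from the separated molecules, by 3.4 kcal/mol.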